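Groups at the reacting atoms, read off the left side, `CCC(=O)/[CH:8]=[CH:6]/[CH2:7][N+:5](C)(C)[O-:1]`: N5 carries two methyl groups and O1, with a formal plus on N5 and a formal minus on O1. C7 is a methylene joined to N5 and C6. C8 carries one hydrogen and the carbonyl carbon of an ethyl ketone, and C8 and C6 share a double bond drawn trans. The right side is `CCC(=O)[C@H:8]([CH:6]=[CH2:7])[O:1][N:5](C)C`. As drawn, from left to right, this step is a [2,3]-Meisenheimer rearrangement of an allylic amine oxide.

Bond by bond: C8-O1 forms and C7-N5 breaks. C6-C7 rises to a double bond, and C8-C6 drops to a single bond. In the product, C7 is the terminal methylene of a vinyl group whose inner carbon, C6, is bonded to C8. C8 is a stereocentre with four different partners: hydrogen, O1, C6 and the ketone carbonyl carbon. O1 links C8 to N5, and neither formal charge remains on this side of the arrow.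

The zero of every barrier is the reactant at its lowest located minimum; barriers are told in electronic energy, at B3LYP-D3(BJ)/def2-SVP; every structure stays as optimised in the gas phase; a solvent model changes the energy alone. From a conductor-like polarizable continuum model of acetonitrile to the SMD (solvation model based on density) continuum model of acetonitrile this step's barrier goes from 12.2 kcal/mol to 11.3 kcal/mol, a shift of -0.9 kcal/mol with the change of model. With 43 steps of this class counted, the median of the shifts is -1.0 kcal/mol, and -1.5 kcal/mol to -0.8 kcal/mol is the span of eight in ten; this step belongs to those counted and lies within that span. Where a further step of this class comes in, take 1.0 kcal/mol off its barrier in the conductor-like model of acetonitrile to estimate the one in the SMD model of acetonitrile, in most cases within 0.5 kcal/mol, the span's greatest distance from the median; no error of a continuum model is in that margin, only the spread of the shift. Carried out on this step, the rule gives 12.2 kcal/mol less 1.0 kcal/mol, that is 11.2 kcal/mol; the barrier computed in the SMD model of acetonitrile is 11.3 kcal/mol, and that leaves 0.1 kcal/mol, inside the margin; with nothing taken off the gap would be 0.9 kcal/mol.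

How often such an estimate holds was counted on some computed cases of the class; for further cases it may hold less often.

On the same geometries the more reliable ωB97M-V/def2-TZVP puts this step's gas-phase barrier 11.7 kcal/mol higher than B3LYP-D3(BJ)/def2-SVP does.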